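Notes to self, one change, read off the drawings. The aryl azide `Clc1ccc([N:4]=[N+:2]=[N-:7])cc1` meets the alkene `C[C:6](C)=[CH:1]OC(F)(F)F` in the trifluoromethoxy member and `C[C:6](C)=[CH:1][N+](=O)[O-]` in the nitro member. C6 carries two methyl groups. C1 carries one hydrogen and the varied group, attached through oxygen in one member and through nitrogen in the other. N4 carries the chlorophenyl ring, and N7 is the terminal nitrogen. Two bonds form, N4-C6 and N7-C1, and the C6-C1 and N4-N2 double bonds drop to single bonds: `Clc1ccc([N:4]=[N+:2]=[N-:7])cc1.C[C:6](C)=[CH:1]OC(F)(F)F>>C[C:6]1(C)[N:4](c2ccc(Cl)cc2)[N:2]=[N:7][C@H:1]1OC(F)(F)F`. The one change sits directly on C1, an atom that gains a bond.

From the structures the forecaster reasoned that the nitro group would pull the alkene's empty orbital down sharply. It expected the azide's filled orbital to find a much closer partner there. The forecaster judged the trifluoromethoxy group ambiguous. The trifluoromethyl group was thought to drain the oxygen lone pair. That alkene would then be close to electronically neutral, with neither frontier orbital brought near the azide's. The forecaster concluded that the nitro member would have the lower barrier. It also guessed the size of the gap.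

The setting, unless another is named: electronic energy, ωB97M-V/def2-TZVP//B3LYP-D3(BJ)/def2-SVP, the gas phase, with a barrier measured from the separated molecules. The blind forecast that the nitro member would have the lower barrier holds: the barrier in electronic energy above the separated molecules at ωB97M-V/def2-TZVP//B3LYP-D3(BJ)/def2-SVP in the gas phase for the trifluoromethoxy member, 21.8 kcal/mol, is higher than that for the nitro member, 18.4 kcal/mol. On the size of the gap, the blind forecast of 4.0 kcal/mol for the gap by which the nitro member would lie below the other, both barriers taken in electronic energy above the separated molecules at ωB97M-V/def2-TZVP//B3LYP-D3(BJ)/def2-SVP in the gas phase, came out 0.6 kcal/mol too large, which counts as a hit. With the group on C1 swapped, the barrier in electronic energy above the separated molecules at ωB97M-V/def2-TZVP//B3LYP-D3(BJ)/def2-SVP in the gas phase of the nitro member lies 3.4 kcal/mol below that of the trifluoromethoxy member.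

Now the two transition states. The charges are IAO charges and the bond orders are of Wiberg's kind, in the IAO basis, at B3LYP-D3(BJ)/def2-SVP. The two members are about the same in the mean share of their change in bond order that the two forming bonds have made, the charge on N4 and the charge on N7, all at the transition state. The group stands on C1. The bond to ask about is N7-C1, then its partner N4-C6. At the transition state of the nitro member, N4-C6 and N7-C1 are about equally far along. How evenly do the two bonds change across the pair? The synchronicity at the transition state of the trifluoromethoxy member, 0.86, is smaller than that at the transition state of the nitro member, 0.99.

Next, the carbon that carries the change. On C1, the charge on C1 at the transition state of the nitro member, -0.13 e, is more negative than that at the transition state of the trifluoromethoxy member, 0.02 e. The carbon with the two methyl groups shows 0.07 e on C6 at the transition state of the trifluoromethoxy member and 0.09 e on C6 at the transition state of the nitro member. As for the place of the saddle point on the path, the transition state is early in both members.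

Where does the step end? The reaction energy in electronic energy between the separate, relaxed molecules of the two sides at ωB97M-V/def2-TZVP//B3LYP-D3(BJ)/def2-SVP in the gas phase for the nitro member, -26.4 kcal/mol, is higher than that for the trifluoromethoxy member, -28.4 kcal/mol.

Last check, the level used for the geometries: the barrier in electronic energy above the separated molecules at B3LYP-D3(BJ)/def2-SVP in the gas phase for the nitro member, 13.3 kcal/mol, is lower than that for the trifluoromethoxy member, 16.0 kcal/mol.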